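`Br[C:6]#[CH:2].C[S:8][OH:5]`

I start with what is drawn. In the first molecule, C6 carries a bromine and C2 carries a hydrogen, and a triple bond joins the two carbons. In the second, S8 carries a methyl group and is bonded to O5. O5 carries H5. Here is the step: `Br[C:6]#[CH:2].C[S:8][OH:5]>>C[S@:8](/[CH:2]=[CH:6]/Br)=[O:5]`. I go through the right side atom by atom. S8 now sits on C2. The former H5 now sits on C6. The bromine stays on C6, and the methyl group stays on S8. O5 stays on S8, and that sulfur-oxygen link is drawn single on the left and double on the right. So two bonds form, C2-S8 and C6-H5, and one breaks, O5-H5. C6-C2 is drawn triple on the left and double on the right. The atoms in play are H5, O5, S8, C2 and C6, five in all. The step drawn here, read from left to right, is a syn addition of a sulfenic acid to an alkyne over five centres, giving the vinyl sulfoxide.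

That settles the drawing. Now I walk the path, and I fix my terms for that. Unless something else is named, an energy here is an electronic energy at B3LYP-D3(BJ)/def2-SVP in the gas phase and a barrier is counted from the complex of the two partners. The charges are IAO charges and the bond orders are of Wiberg's kind, in the IAO basis.

The atoms to look at here are H5, with O5 on one side and C6 on the other, and S8 facing C2. The point at 2% of the stretch of the path in which the bonds change has an electronic energy at B3LYP-D3(BJ)/def2-SVP in the gas phase of 6.0 kcal/mol above the complex of the two partners, with 2.02 Å for C6-H5 (bond order 0.05), 2.80 Å for C2-S8 (0.08), 0.98 Å for O5-H5 (0.81).

Where does the transition state lie? The transition state lies at 43% of the stretch of the path in which the bonds change. How high is the climb to it? The computed climb comes out as a barrier of 12.9 kcal/mol above the complex of the two partners, in electronic energy at B3LYP-D3(BJ)/def2-SVP in the gas phase. Beside it stands a barrier of 17.1 kcal/mol above the complex of the two partners, in electronic energy at ωB97M-V/def2-TZVP//B3LYP-D3(BJ)/def2-SVP in the gas phase.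

How far have the three bonds come at that transition state? The three forming and breaking bonds have made 33% of their change in bond order at the transition state, on average: by that measure (under 40% early, over 60% late) it is early; where it lies on the way, in per cent of the stretch, is another measure.

Next I take the two bonds at H5. Do O5-H5 and C6-H5 change one after the other, or side by side? Along the path O5-H5 and C6-H5 change together.

I go on along the path and keep my eye on the same atoms: H5 between O5 and C6, and S8 on C2. The point at 76% of the stretch of the path in which the bonds change has an electronic energy at B3LYP-D3(BJ)/def2-SVP in the gas phase of 9.0 kcal/mol below the complex of the two partners, with 1.10 Å for C6-H5 (bond order 0.83), 2.06 Å for C2-S8 (0.72), 1.75 Å for O5-H5 (0.09). From the point at 76% of that stretch the energy has 16.5 kcal/mol yet to fall to the minimum at the product end of the path. The whole step has a reaction energy that comes to -25.5 kcal/mol between the minima at the two ends of the path, in electronic energy at B3LYP-D3(BJ)/def2-SVP in the gas phase. A basis as small as def2-SVP describes oxidised sulfur poorly. This step's reaction energy is better taken from ωB97M-V/def2-TZVP, which on the same geometries gives -32.7 kcal/mol.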